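How high is the barrier of `Br[C:6]#[N+:7][O-:8].C[C:4](C)=[N:9]C(F)(F)F>>C[C:4]1(C)[O:8][N:7]=[C:6](Br)[N:9]1C(F)(F)F`, and how far does that number depend on the kind of calculation?

Two bonds have to be made, C6-N9 and O8-C4, and no bond is broken outright: C6-N7 drops to a double bond and N9-C4 drops to a single bond. As drawn, from left to right, this step is a 1,3-dipolar cycloaddition of a nitrile oxide to an imine.

Take the partners one at a time. The nitrile oxide `[O-:8][N+:7]#[C:6]Br` is a short chain of four heavy atoms: a bromine on C6, then C6 triply bonded to N7, then N7 singly bonded to O8. N7 carries a formal positive charge and O8 a formal negative charge. Bromine is the only substituent on C6, and the molecule holds no hydrogen. The imine `C[C:4](C)=[N:9]C(F)(F)F` has its double bond between C4 and N9. C4 carries two methyl groups and N9 carries a trifluoromethyl group, so neither end of that double bond holds a hydrogen.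

Each end of the nitrile oxide meets one end of the imine: C6 pairs with N9, and O8 pairs with C4. At the saddle point the reacting atoms form a ring of five atoms. The product contains a five-membered ring, closed by the new bonds C6-N9 and O8-C4. In that ring N7 stands between O8 and C6, and N9 stands between C6 and C4. C6 bears the bromine and a double bond to N7, C4 bears O8, N9 and the two methyl groups, and N9 bears the trifluoromethyl group. The product has no formal charges.

Barriers from the separated molecules, in electronic energy, in the gas phase, on geometries optimised at B3LYP-D3(BJ)/def2-SVP. At B3LYP-D3(BJ)/def2-SVP this step's barrier is 5.0 kcal/mol, at B3LYP-D3(BJ)/def2-TZVP 8.5 kcal/mol: a move by +3.5 kcal/mol. Over 66 steps of the class, computed alike, that change has a median of +3.1 kcal/mol; its middle eight tenths run from +2.1 kcal/mol to +4.2 kcal/mol: this step lies inside that span. Add the class's median to a barrier at B3LYP-D3(BJ)/def2-SVP: in eight of ten or more of these steps the sum lay within 1.1 kcal/mol of the barrier at B3LYP-D3(BJ)/def2-TZVP; on a next step of the class allow for as much. On this step itself 5.0 kcal/mol with the median added gives 8.1 kcal/mol, 0.4 kcal/mol from the 8.5 kcal/mol at B3LYP-D3(BJ)/def2-TZVP: within that allowance; without the median added the miss is 3.5 kcal/mol; this step is itself among the 66 steps counted.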